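`FC(F)[C:5]#[N+:3][S-:8].CC[C:7]#[C:2]C(=O)OC`

Two bonds have to be made, C5-C7 and S8-C2, in this reaction: `FC(F)[C:5]#[N+:3][S-:8].CC[C:7]#[C:2]C(=O)OC>>CC[c:7]1[c:5](C(F)F)[n:3][s:8][c:2]1C(=O)OC`. Every pair of atoms joined on the left stays joined on the right. C5-N3 and C7-C2 are both drawn as triple bonds on the left, and both sit in the ring on the right. The step drawn here, read from left to right, is a 1,3-dipolar cycloaddition of a nitrile sulfide to an alkyne.

Read the two partners the way one reads any pair of reagents, starting with the nitrile sulfide. C5 carries the difluoromethyl group and is joined to N3, and N3 is joined to the terminal sulfur, S8. The drawing puts a plus charge on N3 and a minus charge on S8. In the alkyne, C7 carries the ethyl group and C2 carries the ester group, with the carbonyl carbon bonded straight to C2. The drawing also fixes how the partners are joined: C5 goes to the ethyl-bearing carbon, and S8 goes to the ester-bearing carbon. The product carries a five-membered ring. Walking round that ring from S8, one meets N3, then C5 with its difluoromethyl group, then C7 with its ethyl group, then C2 with its ester group, and C2 closes back onto S8. The two alkyne carbons end up as neighbours in the ring, C7 next to C5 and C2 next to S8.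

What the drawing leaves open is how the path runs between the two ends. For everything that comes now, unless something else is named, an energy here is an electronic energy at B3LYP-D3(BJ)/def2-SVP in the gas phase, and a barrier is counted from the complex of the two partners. Charges are IAO charges and bond orders are Wiberg bond orders in the IAO basis.

Where does the transition state lie? The transition state comes at 21% of the stretch of the path in which the bonds change. Judged by how far the bond changes have come, the transition state is early.

How high is the climb to it? The calculation gives a barrier in electronic energy above the complex of the two partners at B3LYP-D3(BJ)/def2-SVP in the gas phase that comes to 10.9 kcal/mol. Beside it stands a barrier in electronic energy above the complex of the two partners at ωB97M-V/def2-TZVP//B3LYP-D3(BJ)/def2-SVP in the gas phase that comes to 13.3 kcal/mol.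

Do the two new bonds change together, or one after the other? At the transition state, S8-C2 and C5-C7 are about equally far along. C5-C7 is half changed at 50% of the stretch of the path in which the bonds change, and S8-C2 is half changed at 51% of that stretch.

How many stages does the path have? The path runs in one stage.

Take the gap between C5 and C7 and the gap between S8 and C2: at 25% of the stretch of the path in which the bonds change the electronic energy at B3LYP-D3(BJ)/def2-SVP in the gas phase is 10.7 kcal/mol above the complex of the two partners, with C5-C7 at 2.42 Å (bond order 0.21), S8-C2 at 2.67 Å (0.22). Stay with C5-C7 and S8-C2 for one more look: at 98% of that stretch the energy is -60.7 kcal/mol, with C5-C7 at 1.48 Å (bond order 1.18), S8-C2 at 1.87 Å (1.07).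

The point at 98% of that stretch is not the path's end: its energy stands 23.6 kcal/mol above the minimum at the product end of the path. The step comes out with a -84.3 kcal/mol reaction energy in electronic energy between the minima at the two ends of the path at B3LYP-D3(BJ)/def2-SVP in the gas phase.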